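Student: How close can somebody get to the transition state of this ring opening from the drawing alone?

Let us begin with what the forecaster could see, and what was hidden. Visible were the structures, `N[CH:3]1[C:6](=O)[O:9][CH2:8]1` going to `N[CH:3]=[CH2:8]` and `O=[C:6]=[O:9]`, along with the bonds that change, the method and the medium. Hidden was every number of the calculation.

The drawing itself says a good deal. The reactant is a ring of four atoms: C3, C6, O9 and C8. C3 carries the amino group. C6 is the carbonyl carbon, and C8 is a methylene group. For the products to appear, C3-C6 breaks and C8-O9 breaks. What remains of the ring is then two separate fragments, one holding C3 and C8, the other holding C6 and O9. The reacting atoms are the four ring atoms themselves.

Now the reasoning toward the guesses. The forecaster reasoned that breaking a carbon-carbon bond and an ester carbon-oxygen bond in the same event should be costly. It expected the carbon-oxygen bond to be the more stretched of the two at the saddle point. The forecaster pictured negative charge gathering on the fragment that leaves as carbon dioxide, with positive charge expected around C8. The forecaster thought that the nitrogen lone pair next door on C3 would help to carry that positive charge, and that this help should take something off the barrier of the parent ring. On the position along the path, the forecaster argued that both bonds would be stretched yet still short of their broken distances, and it expected the new double bonds to be only partly made. From this the forecaster concluded that the saddle point should lie about midway, whatever the energy released.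

Then the calculation. Geometry is the place to start. In the ring the calculation gives a C3-C6 distance of 1.55 Å at the reactant end of the path and a C8-O9 distance of 1.46 Å. At the saddle point it gives lengths of 1.79 Å for C3-C6 and 2.08 Å for C8-O9 at the transition state. Lengths tell only part of how far a bond has gone, and for the rest a convention is needed: by bond order is meant the Wiberg bond order in the IAO basis, by charge the IAO charge, at B3LYP-D3(BJ)/def2-SVP. On that measure, C3-C6 stands at 40% of its change in bond order at the transition state, and C8-O9 stands at 71% of its change in bond order. For the pair, the calculation finds that on average the two breaking bonds stand at 55% of their change in bond order. The charges speak to the polar look of the saddle point: the calculation gives -0.36 e on O9 at the reactant end of the path and -0.49 e on O9 at the transition state. On the methylene carbon it gives -0.05 e on C8 at the reactant end of the path and -0.06 e on C8 at the transition state. On this measure, the forecaster's guess of positive charge does not hold for C8 itself. As for the course of the reaction, the path runs in one stage.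

Now the energies, and again a convention: energies are given in electronic energy at ωB97M-V/def2-TZVP//B3LYP-D3(BJ)/def2-SVP in the gas phase, unless something else is named, and a barrier is counted from the minimum at the reactant end of the path. The calculation gives a 45.4 kcal/mol barrier in electronic energy above the minimum at the reactant end of the path at ωB97M-V/def2-TZVP//B3LYP-D3(BJ)/def2-SVP in the gas phase. For the whole step it gives a reaction energy of -18.8 kcal/mol in electronic energy between the minima at the two ends of the path at ωB97M-V/def2-TZVP//B3LYP-D3(BJ)/def2-SVP in the gas phase.

That leaves your question, item by item. On the carbon-carbon bond, the blind forecast of 1.90 Å for C3-C6 at the transition state came out 0.11 Å too long, which counts as a hit. On the carbon-oxygen bond, the forecast of 2.10 Å for C8-O9 came out 0.02 Å too long, which counts as a hit. On where the saddle point lies, the blind forecast that the transition state would be central holds: this is a central transition state. On the height of the climb, the blind forecast of 33.0 kcal/mol for the barrier in electronic energy above the minimum at the reactant end of the path at ωB97M-V/def2-TZVP//B3LYP-D3(BJ)/def2-SVP in the gas phase came out 12.4 kcal/mol too low.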